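What happens to the two bridge bonds when this bicyclic compound gives the ester and carbon dioxide, `COC(=O)[C:1]1=[CH:6][C@H:3]2[O:5][C:4](=O)[C@@H:8]1[C:11](C)=[CH:9]2>>COC(=O)[c:1]1[cH:6][cH:3][cH:9][c:11](C)[cH:8]1.O=[C:4]=[O:5]`, and how high is the climb?

The forecaster thought that the bridge would leave as one small molecule and that the ring carbons would become a benzene ring. As drawn, from left to right, this step is a retro-Diels-Alder loss of carbon dioxide from the bicyclic adduct of a 2-pyrone and an alkyne.

Before we go on, let us read the drawing slowly, atom by atom, and keep the labels at hand. C3 and C8 are the two bridgeheads. Three bridges join them: C6 and C1 in the first, C9 and C11 in the second, O5 and C4 in the third. C1 carries the ester group, C11 carries the methyl group, and C4 carries a carbonyl oxygen. C1-C6 and C11-C9 are the two ring double bonds. The two bonds that must break are C8-C4 and C3-O5, and the bridge of O5 and C4 then leaves as carbon dioxide. What stays behind is a benzene ring bearing the ester group and the methyl group.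

Now follow the forecast a little further, with the structures as its only guide. The forecaster reasoned that the product side would gain a benzene ring and a very stable small molecule. It concluded that the step should be strongly exothermic and that the transition state should lie closer to the reactant than to the products. The forecaster argued that C3 and C8 would both be allylic within the growing ring system, so the transition state should be well stabilised and the barrier should stay moderate. The forecaster judged that a carbon-oxygen single bond should be weaker than the corresponding carbon-carbon bond, which is mistaken as a general rule, since on average carbon-oxygen single bonds are slightly stronger. It expected C3-O5 to stretch further than C8-C4 at the transition state. The forecaster inferred a figure for the barrier, a distance for each breaking bond and an early transition state.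

Now let us turn to the calculation and take one item at a time. The path has a single stage. The transition state has a single imaginary frequency of 545i cm-1. Look at how that motion divides between the bridge bonds. C8-C4 makes up 43% of the stretching of the two breaking bonds in the imaginary mode, and C3-O5 makes up 57% of the stretching of the two breaking bonds in the imaginary mode.

Take the carbon-carbon bond of the bridge first. The optimised structures have C8-C4 measuring 1.55 Å at the reactant end of the path and C8-C4 measuring 1.73 Å at the transition state. The forecast of 2.00 Å for C8-C4 was 0.27 Å too long.

Then comes the carbon-oxygen bond. The same two structures have C3-O5 measuring 1.47 Å at the reactant end of the path and C3-O5 measuring 1.94 Å at the transition state. The forecast of 2.10 Å for C3-O5 was 0.16 Å too long.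

Length is one way to follow a breaking bond, and bond order is another. Bond orders are Wiberg bond orders in the IAO basis and charges are IAO charges, at B3LYP-D3(BJ)/def2-SVP. The two bridge bonds show a bond order of 0.67 for C8-C4 at the transition state and a bond order of 0.44 for C3-O5. Around C8, the ring bonds show a bond order of 1.08 for C8-C1 and a bond order of 1.08 for C8-C11. Around C3, they show a bond order of 1.16 for C6-C3 and a bond order of 1.19 for C3-C9. The two ring bonds drawn double in the reactant show a bond order of 1.65 for C1-C6 and a bond order of 1.65 for C11-C9. Inside the departing bridge, the calculation has a bond order of 1.40 for O5-C4.

Next, set each breaking bond against its own start and finish. C8-C4 has made 26% of its change in bond order, and C3-O5 has made 50% of its change in bond order. At the transition state, C3-O5 is further along than C8-C4. On average the two breaking bonds stand at 38% of their change in bond order at the transition state. The blind forecast that the transition state would be early holds: the transition state is early.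

The energies remain. What follows is electronic energy at ωB97M-V/def2-TZVP on geometries from B3LYP-D3(BJ)/def2-SVP in the gas phase wherever nothing else is named, with each barrier counted from the minimum at the reactant end of the path. The step as a whole comes out with a reaction energy in electronic energy between the minima at the two ends of the path at ωB97M-V/def2-TZVP//B3LYP-D3(BJ)/def2-SVP in the gas phase that comes to -46.2 kcal/mol. The path crosses a barrier of 19.3 kcal/mol in electronic energy above the minimum at the reactant end of the path at ωB97M-V/def2-TZVP//B3LYP-D3(BJ)/def2-SVP in the gas phase. The blind forecast of 27.0 kcal/mol for the barrier in electronic energy above the minimum at the reactant end of the path at ωB97M-V/def2-TZVP//B3LYP-D3(BJ)/def2-SVP in the gas phase was 7.7 kcal/mol too high.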